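The forecaster had the structures, the bonds that change, the level, the medium and the question asked, and it saw no number of the calculation. The reaction as drawn is `Br[c:1]1[cH:2][cH:9]o[cH:7]1.FC(F)[CH:6]=[O:5]>>FC(F)[C@@H:6]1[C@H:7]2O[C@H:9]([CH:2]=[C:1]2Br)[O:5]1`. As drawn, from left to right, this step is a hetero-Diels-Alder reaction of a diene with a heterodienophile. Partner A is `Br[c:1]1[cH:2][cH:9]o[cH:7]1`, which bears C1, C2, C7 and C9, and partner B is `[O:5]=[CH:6]C(F)F`, which bears O5 and C6.

The structures can be read directly. In partner A, a five-membered ring holds one oxygen, and C7 and C9 are the two carbons bonded to it. The bromine stands on C1, which is joined to C7 and to C2, and C2 is joined to C9. In partner B, C6 bears a hydrogen and the difluoromethyl group and is double-bonded to O5. As drawn, C7-C6 and C9-O5 are the two bonds that form. C6-O5 drops to a single bond, C7-C1 and C2-C9 each drop to a single bond, and C1-C2 rises to a double bond. In the drawn product, the oxygen of the old ring bridges C7 and C9, the bromine stays on C1, and C6 keeps its difluoromethyl group while linked to C7 and O5.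

From these structures the forecaster built its picture of the step. The forecaster reasoned that the difluoromethyl group would make C6 electrophilic and the carbonyl a better partner for the ring. The forecaster argued that C7 would attack C6 first. C7-C6 should thus stand advanced at the transition state, and C9-O5 should still be considerably longer. The ring should be a reluctant diene because it would give up its aromatic stabilisation. An aldehyde without a catalyst should be a weak partner as well. The forecaster reasoned that the entropic cost of bringing two molecules together would come on top of the electronic barrier. With that stabilisation gone, one would expect a reaction that is roughly thermoneutral or uphill. The forecaster concluded that the transition state would be central.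

The calculation now takes over, beginning with the energies. Here the level is ωB97M-V/def2-TZVP//B3LYP-D3(BJ)/def2-SVP in the gas phase, energies are told in free energy (harmonic, 1 atm) and a barrier is measured from the separated molecules, save where something else is named. The frontier orbitals of the two molecules come before any bond change, and the calculation places the HOMO of partner A at -6.5 eV at B3LYP-D3(BJ)/def2-SVP and the LUMO of partner B at -1.9 eV at B3LYP-D3(BJ)/def2-SVP. The gap from the HOMO of partner A to the LUMO of partner B at B3LYP-D3(BJ)/def2-SVP, 4.6 eV, is smaller than the gap from the HOMO of partner B to the LUMO of partner A at B3LYP-D3(BJ)/def2-SVP, 7.7 eV. Reaching the saddle point also means bending both molecules out of their relaxed shapes. The electronic distortion energy of partner A at B3LYP-D3(BJ)/def2-SVP in the gas phase, 27.5 kcal/mol, is larger than that of partner B, 19.0 kcal/mol. Against these terms stands an electronic interaction energy of -32.0 kcal/mol between the two distorted partners at the transition state at B3LYP-D3(BJ)/def2-SVP in the gas phase. Next comes a 14.6 kcal/mol barrier at B3LYP-D3(BJ)/def2-SVP in the gas phase, in electronic energy, above the separated molecules. For the step as a whole, the calculation arrives at a 33.0 kcal/mol barrier at ωB97M-V/def2-TZVP//B3LYP-D3(BJ)/def2-SVP in the gas phase, in free energy (harmonic, 1 atm), above the separated molecules. The blind forecast of 34.0 kcal/mol for the barrier in free energy (harmonic, 1 atm) above the separated molecules at ωB97M-V/def2-TZVP//B3LYP-D3(BJ)/def2-SVP in the gas phase lies 1.0 kcal/mol over the calculated value and counts as a hit. Across the whole step stands a 12.0 kcal/mol reaction energy at ωB97M-V/def2-TZVP//B3LYP-D3(BJ)/def2-SVP in the gas phase, in free energy (harmonic, 1 atm), between the separate, relaxed molecules of the two sides.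

The geometry of the saddle point is the next question. The structure has a single imaginary frequency of 460i cm-1, and along the path the bonds change in one stage. The new carbon-carbon bond ends up as C7-C6 measuring 1.57 Å at the product end of the path, and the saddle point has C7-C6 measuring 1.86 Å at the transition state. The forecast of 2.05 Å for C7-C6 is 0.19 Å longer than the calculated value. For the carbon-oxygen bond, the corresponding pair is C9-O5 measuring 1.45 Å at the product end of the path and C9-O5 measuring 2.05 Å at the transition state. The forecast of 2.45 Å for C9-O5 is 0.40 Å longer than the calculated value.

Electron distribution at the saddle point comes after the lengths. By bond order is meant the Wiberg bond order in the IAO basis, by charge the IAO charge, at B3LYP-D3(BJ)/def2-SVP. The ring of partner A shows C1-C2 with a bond order of 1.56 at the transition state, C7-C1 with a bond order of 1.17 and C2-C9 with a bond order of 1.26. The carbonyl of partner B shows C6-O5 with a bond order of 1.35. Partner A has given up 0.32 e of charge at the transition state, and partner B has taken up 0.32 e of charge at the transition state. On O5, the path runs from a charge of -0.35 e on O5 at the reactant end of the path to a charge of -0.48 e on O5 at the transition state.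

How far along the path does the saddle point stand? The two forming bonds carry the answer, with C7-C6 with a bond order of 0.59 and C9-O5 with a bond order of 0.34. C7-C6 has made 63% of its change in bond order, and C9-O5 has made 37% of its change in bond order. At the transition state, C7-C6 is further along than C9-O5. On average the two forming bonds stand at 50% of their change in bond order at the transition state. The blind forecast that the transition state would be central holds: the saddle point is central.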